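`CC(C)[C:8]#[N+:9][O-:3].CS/[CH:4]=[CH:6]/C>>CS[C@@H:4]1[O:3][N:9]=[C:8](C(C)C)[C@H:6]1C`

`CC(C)[C:8]#[N+:9][O-:3].C/[CH:6]=[CH:4]/C>>CC(C)[C:8]1=[N:9][O:3][C@H:4](C)[C@H:6]1C`

Each of the two reactions drawn here, read from left to right, is a 1,3-dipolar cycloaddition of a nitrile oxide to an alkene.

Same in both reactions: the nitrile oxide `CC(C)[C:8]#[N+:9][O-:3]`, with an isopropyl group on C8, C8 triple-bonded to N9, and N9 joined to O3. N9 carries the formal plus charge and O3 the formal minus. Also the same: a C6-C4 double bond drawn trans, with a methyl group on C6. The first reaction drawn is the methylthio member, with the alkene `C/[CH:6]=[CH:4]/SC`; the second is the methyl member, with the alkene `C/[CH:6]=[CH:4]/C`. Two bonds form, C8-C6 and O3-C4, and no bond breaks outright. C8-N9 drops to a double bond, and C6-C4 drops to a single bond. The one changed group stands on C4: the methylthio member has a methylthio group there, with its sulfur bonded directly to C4, and the methyl member has a methyl group. C4 is itself a reacting atom, the one that takes the new bond to O3. Each product is a neutral five-membered ring of O3, N9, C8, C6 and C4, with isopropyl on C8, methyl on C6, and the member's own group on C4.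

Both levels are asked on one set of geometries, optimised at B3LYP-D3(BJ)/def2-SVP; gaps of 1.0 kcal/mol or less are left uncalled; both members' barriers are counted from the separated molecules; the barriers are told in electronic energy, in the gas phase.

The barriers at B3LYP-D3(BJ)/def2-SVP are 6.6 kcal/mol for the methylthio member and 10.0 kcal/mol for the methyl member: the two lie 3.4 kcal/mol apart, and the methylthio member has the lower barrier.

At ωB97M-V/def2-TZVP, the methylthio member has a barrier of 12.3 kcal/mol and the methyl member one of 14.6 kcal/mol; the gap is 2.3 kcal/mol, and the lower barrier is the methylthio member's.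

The barriers move by +5.7 kcal/mol for the methylthio member and by +4.6 kcal/mol for the methyl member between B3LYP-D3(BJ)/def2-SVP and ωB97M-V/def2-TZVP; with its sign, as the methyl member's barrier less the methylthio member's, the gap reads +3.4 kcal/mol and then +2.3 kcal/mol: a move of 1.1 kcal/mol.

Among 781 counted pairs that 884 reactions of the class form, the median size of a barrier's move is 4.8 kcal/mol, that of a gap's move 0.3 kcal/mol; 0.6 kcal/mol or less holds for eight of ten gaps; among the 445 pairs with a called gap at B3LYP-D3(BJ)/def2-SVP the order is the same at ωB97M-V/def2-TZVP for 409, the other way round for none and too close to call for 36; this pair is among those counted.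

With a further pair of the class in view, the gap at ωB97M-V/def2-TZVP is estimated as the gap at B3LYP-D3(BJ)/def2-SVP, plus or minus 0.6 kcal/mol in eight cases of ten; a barrier by itself moves by 4.8 kcal/mol in the median, at least twice as far as a gap (0.3 kcal/mol); none of these numbers says how accurate either level is.

The gap of this pair moves by 1.1 kcal/mol, which lies beyond the 0.6 kcal/mol of eight in ten; the methylthio member has the lower barrier at B3LYP-D3(BJ)/def2-SVP and at ωB97M-V/def2-TZVP alike: the order holds.

How often such an estimate holds was counted on some computed cases of the class; for further cases it may hold less often.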